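`[CH2:1]=[N+:4]=[N-:9].CO/[CH:3]=[CH:7]/C`

Notes to self, diazomethane plus two trans alkenes. Read the drawings before anything else. The dipole `[CH2:1]=[N+:4]=[N-:9]` is the same in both reactions: C1 is the methylene end, N4 the middle atom, N9 the terminal nitrogen. Both alkenes have a methyl group on C7. The group on C3 is what varies: a methoxy group in `C/[CH:7]=[CH:3]/OC` and a methyl group in `C/[CH:7]=[CH:3]/C`. In both reactions C1-C7 and N9-C3 form, C7-C3 and C1-N4 drop to single bonds, and a ring of five atoms closes. The varied group therefore sits directly on an atom that gains a bond, and right next to C7, which gains the other one.

The forecaster reasoned that the two reactions would differ only in how the oxygen changes the electronics of the approach. It thought diazomethane would be slowed by groups that push the alkene's orbitals up. It reasoned that the oxygen lone pair would do this much more strongly than a methyl group. The forecaster thought the oxygen would also make C7 nucleophilic, a poor match for the nucleophilic C1. It expected the lone pair's conjugation with the double bond to be partly lost on the way to the transition state. The forecaster expected the methyl member to have the lower barrier and put a number on the gap.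

What follows is electronic energy at ωB97M-V/def2-TZVP on geometries from B3LYP-D3(BJ)/def2-SVP in the gas phase wherever nothing else is named, with each barrier counted from the separated molecules. The blind forecast that the methyl member would have the lower barrier holds: the barrier in electronic energy above the separated molecules at ωB97M-V/def2-TZVP//B3LYP-D3(BJ)/def2-SVP in the gas phase for the methoxy member, 21.1 kcal/mol, is higher than that for the methyl member, 19.0 kcal/mol. On the size of the gap, the blind forecast of 2.0 kcal/mol for the gap by which the methyl member would lie below the other, both barriers taken in electronic energy above the separated molecules at ωB97M-V/def2-TZVP//B3LYP-D3(BJ)/def2-SVP in the gas phase, came out 0.1 kcal/mol too small, which counts as a hit. With the methoxy group on C3, the barrier in electronic energy above the separated molecules at ωB97M-V/def2-TZVP//B3LYP-D3(BJ)/def2-SVP in the gas phase of the methoxy member lies 2.1 kcal/mol above that of the methyl member. For comparison, the barrier in electronic energy above the separated molecules at B3LYP-D3(BJ)/def2-SVP in the gas phase for the methyl member, 15.4 kcal/mol, is lower than that for the methoxy member, 17.1 kcal/mol.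

Now the two transition states, each with its reacting atoms in a ring of five. Bond orders are Wiberg bond orders in the IAO basis and charges are IAO charges, at B3LYP-D3(BJ)/def2-SVP. The transition state is early in both members. Next the two forming bonds, and C1 with them. The two members are about the same in the share of its change in bond order that C1-C7 has made, the share of its change in bond order that N9-C3 has made and the charge on C1, all at the transition state.

That leaves the charges on the other reacting atoms. At C3, the atom that carries the varied group, the charge on C3 at the transition state of the methoxy member, 0.03 e, is more positive than that at the transition state of the methyl member, -0.15 e. At C7, the partner of C1, the charge on C7 at the transition state of the methoxy member, -0.17 e, is more negative than that at the transition state of the methyl member, -0.14 e. And at N9, the nitrogen bonding to C3, the charge on N9 at the transition state of the methyl member, -0.11 e, is more positive than that at the transition state of the methoxy member, -0.15 e.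

The step ends in the closed ring, and the reaction energy in electronic energy between the separate, relaxed molecules of the two sides at ωB97M-V/def2-TZVP//B3LYP-D3(BJ)/def2-SVP in the gas phase for the methyl member, -38.8 kcal/mol, and that for the methoxy member, -37.8 kcal/mol, are about the same.

Which charge at the transition state goes with the barrier in this pair?

In this pair the lower barrier in electronic energy above the separated molecules at ωB97M-V/def2-TZVP//B3LYP-D3(BJ)/def2-SVP in the gas phase goes with the less negative charge on N9 at the transition state.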